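In `CO[c:6]1o[cH:5][cH:3][cH:9]1` a methoxy group sits on C6, right beside the ring oxygen, while C5 on the other side of that oxygen carries a hydrogen; C3 and C9 link these two carbons and complete a five-membered ring. In `Fc1ccc(C[CH:7]=[O:8])cc1` the carbonyl carbon C7 carries a hydrogen and a methylene group, and that methylene leads on to a fluorinated benzene ring. The step as drawn is `CO[c:6]1o[cH:5][cH:3][cH:9]1.Fc1ccc(C[CH:7]=[O:8])cc1>>CO[C@:6]12O[C@H:5]([CH:3]=[CH:9]1)[O:8][C@@H:7]2Cc1ccc(F)cc1`. The step drawn here, read from left to right, is a hetero-Diels-Alder reaction of a diene with a heterodienophile. Two bonds form, C6-C7 and C5-O8, so the methoxy-bearing carbon becomes joined to the carbonyl carbon and C5 to the carbonyl oxygen. C7-O8 drops to a single bond, C6-C9 and C3-C5 each drop to a single bond, and C9-C3 rises to a double bond. The former ring oxygen now bridges C5 and C6 in the product. The reacting atoms form a ring of six atoms at the transition state, which is endo.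

The forecaster reasoned that the furan ring would have to surrender its ring delocalisation on the way. The forecaster judged that a plain aliphatic aldehyde would offer a mediocre orbital match with the ring. It expected both features to raise the barrier. The forecaster also reasoned that two strong new bonds should outweigh the lost pi bond of the carbonyl and the lost ring delocalisation. It expected the cost of the bicyclic cage to offset much of this gain, and it expected a product lying below the separated molecules.

What follows is electronic energy at ωB97M-V/def2-TZVP on geometries from B3LYP-D3(BJ)/def2-SVP in the gas phase, with each barrier counted from the separated molecules, wherever nothing else is named. As for the climb to the saddle point, the blind forecast of 27.0 kcal/mol for the barrier in electronic energy above the separated molecules at ωB97M-V/def2-TZVP//B3LYP-D3(BJ)/def2-SVP in the gas phase proved 3.3 kcal/mol too high. The calculation finds a barrier of 23.7 kcal/mol at ωB97M-V/def2-TZVP//B3LYP-D3(BJ)/def2-SVP in the gas phase, in electronic energy, above the separated molecules. Other levels stand beside this one, and the barrier in electronic energy above the separated molecules in the gas phase, always with the saddle point and the minima on both sides as optimised at B3LYP-D3(BJ)/def2-SVP, comes to 21.0 kcal/mol at B3LYP-D3(BJ)/def2-SVP, 25.3 kcal/mol at B3LYP-D3(BJ)/def2-TZVP, 22.6 kcal/mol at ωB97X-D/def2-SVP, 26.5 kcal/mol at ωB97X-D/def2-TZVP and 23.7 kcal/mol at ωB97M-V/def2-TZVP. Taking the geometry's own level as the reference, going from B3LYP-D3(BJ)/def2-SVP to B3LYP-D3(BJ)/def2-TZVP//B3LYP-D3(BJ)/def2-SVP, in electronic energy in the gas phase, raises the barrier, counted from the separated molecules, by 4.3 kcal/mol. In the same comparison, going from B3LYP-D3(BJ)/def2-SVP to ωB97X-D/def2-SVP//B3LYP-D3(BJ)/def2-SVP, in electronic energy in the gas phase, raises the barrier, counted from the separated molecules, by 1.6 kcal/mol. The third pairing completes the set: going from B3LYP-D3(BJ)/def2-SVP to ωB97X-D/def2-TZVP//B3LYP-D3(BJ)/def2-SVP, in electronic energy in the gas phase, raises the barrier, counted from the separated molecules, by 5.5 kcal/mol.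

The step ends at the bridged product. The blind forecast of -6.0 kcal/mol for the reaction energy in electronic energy between the separate, relaxed molecules of the two sides at ωB97M-V/def2-TZVP//B3LYP-D3(BJ)/def2-SVP in the gas phase proved 3.9 kcal/mol too low. The step has a reaction energy of -2.1 kcal/mol at ωB97M-V/def2-TZVP//B3LYP-D3(BJ)/def2-SVP in the gas phase, in electronic energy, between the separate, relaxed molecules of the two sides. The path has a reaction energy of 4.9 kcal/mol at ωB97M-V/def2-TZVP//B3LYP-D3(BJ)/def2-SVP in the gas phase, in electronic energy, between the minima at the two ends of the path. The same path has a reaction energy of 11.3 kcal/mol at B3LYP-D3(BJ)/def2-SVP in the gas phase, in electronic energy, between the minima at the two ends of the path.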